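`Cc1ccc([C@@H:1]2[CH:9]=[CH:7][CH:5]=[CH:2]2)cc1`

Start with the substituent: a six-membered aryl ring with a methyl group at the position opposite its link to a five-membered carbon ring, in other words a para-tolyl group. That group hangs on C1, and C1 also carries H1, so C1 is the one saturated carbon of the ring. On either side of C1 stand C2 and C9, each a ring carbon with a single hydrogen and each the end of a double bond: C2 is double-bonded to C5, and C9 to C7. A single bond joins C5 and C7 and closes the ring. There is no heteroatom and no formal charge anywhere: this is a plain hydrocarbon, a cyclopentadiene with the tolyl group on its saturated carbon.

The step as drawn is `Cc1ccc([C@@H:1]2[CH:9]=[CH:7][CH:5]=[CH:2]2)cc1>>Cc1ccc([C:1]2=[CH:9][CH:7]=[CH:5][CH2:2]2)cc1`.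

Go through the two sides atom by atom. H1 has moved from C1 to C2, so C2 is the saturated carbon of the product, with two hydrogens, while C1 keeps the tolyl group and carries no hydrogen. C1 and C2 are neighbours in the ring, so H1 passes between two carbons that are bonded to each other. H1-C1 breaks and H1-C2 forms in the same step. The double bonds change places: C1-C9 rises to a double bond, and so does C7-C5, while C9-C7 and C5-C2 each drop to a single bond. In the product C1 is a double-bond carbon bound directly to the tolyl group. The tolyl group holds none of the changing bonds. How high is the barrier for this hydrogen shift?

Energies are electronic, at B3LYP-D3(BJ)/def2-SVP; the barrier is counted from the minimum at the reactant end of the path; each number in a solvent rests on single points at the gas-phase geometries and is set against the gas phase; 0.5 kcal/mol or less counts as about the same. The calculation gives the shift of H1 a barrier of 23.0 kcal/mol in the gas phase. With the conductor-like model, acetonitrile lowers the barrier by 1.0 kcal/mol; toluene lowers it by 0.5 kcal/mol: the second counts as about the same as in the gas phase. With SMD, acetonitrile lowers the barrier by 1.7 kcal/mol; toluene lowers it by 0.8 kcal/mol. Between the conductor-like model and SMD the barrier differs most for acetonitrile: by 0.7 kcal/mol, SMD's being the lower. The charges are IAO charges. The named atoms are the ring carbons C1, C2, C5, C7 and C9 and the hydrogen H1; at them H1-C1 breaks, H1-C2 forms, C1-C9 and C7-C5 rise to double bonds, and C9-C7 and C5-C2 drop to single bonds. At the transition state the named atoms bear 0.21 e more charge, signs aside, than at the reactant end of the path. In every 100 steps computed alike whose named atoms bear over 0.10 e more charge, signs aside, at the transition state, acetonitrile in the conductor-like model lowers the barrier in 64, raises it in 16 and leaves it about the same in 20: this step belongs to the 64 with the lower barrier; in SMD acetonitrile lowers this step's barrier.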